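Two carbon groups sit on the reacting carbons of `CCC[C:1]#[N+:5][S-:6].FC(F)[C:3]#[CH:7]>>CCC[c:1]1[n:5][s:6][cH:7][c:3]1C(F)F`: a propyl chain on C1 and a difluoromethyl group on C3. The step drawn here, read from left to right, is a 1,3-dipolar cycloaddition of a nitrile sulfide to an alkyne. In the nitrile sulfide `CCC[C:1]#[N+:5][S-:6]`, C1 is triple-bonded to N5, N5 carries the formal positive charge, and S6, at the end of the chain, carries the formal negative charge and is bonded to N5 alone. In the alkyne `[CH:7]#[C:3]C(F)F`, C3 is triple-bonded to C7; C7 is the terminal carbon and carries one hydrogen, and the difluoromethyl group on C3 has two fluorines and one hydrogen on its carbon. The product `CCC[c:1]1[n:5][s:6][cH:7][c:3]1C(F)F` is neutral and has a five-membered ring made up of C1, N5, S6, C7 and C3. Two new bonds close that ring: C1-C3 forms between the propyl-bearing carbon and the carbon with the difluoromethyl group, and S6-C7 forms between the sulfur and the terminal alkyne carbon. Gone on the product side are the two triple bonds, C1-N5 and C3-C7: each of these atom pairs now shares a ring bond. The comparison is of electronic energies in the gas phase; the geometries come from B3LYP-D3(BJ)/def2-SVP and stay the same at both levels; a reaction energy is the difference between the separate, relaxed molecules of the two sides. The reaction energy of this step is -78.3 kcal/mol at B3LYP/def2-SVP, -86.2 kcal/mol at B3LYP-D3(BJ)/def2-SVP, a shift of -7.9 kcal/mol. For this class (396 counted steps), the median shift is -8.8 kcal/mol and eight of ten fall between -10.6 kcal/mol and -7.0 kcal/mol; this step is among those counted and lies inside that span. Given a further step of the class, the class's rule gives that step's reaction energy at B3LYP-D3(BJ)/def2-SVP as the one at B3LYP/def2-SVP less 8.8 kcal/mol, usually to within 1.8 kcal/mol, that span's farthest reach from its median; it is the shift's spread that the margin measures: how near either level comes to the true value is another matter. For this step the rule yields -78.3 kcal/mol less 8.8 kcal/mol, that is -87.1 kcal/mol; at B3LYP-D3(BJ)/def2-SVP the calculation gives -86.2 kcal/mol; the two values lie 0.9 kcal/mol apart, inside the margin.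

How often such an estimate holds was counted on some computed cases of the class; for further cases it may hold less often.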